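`COc1cccc([C:2]2=[CH:7][CH:3]=[CH:6][C@@H:8]2[SiH3:9])c1`

Notes to self, reading the drawing before anything else. The ring here is made of five carbons. C8 carries the silyl group and one hydrogen. Its ring neighbour C2 carries the meta-methoxyphenyl group and no hydrogen. The remaining ring atoms run C2, C7, C3, C6 and back to C8, with double bonds drawn at C2-C7 and C3-C6.

The step as drawn: `COc1cccc([C:2]2=[CH:7][CH:3]=[CH:6][C@@H:8]2[SiH3:9])c1>>COc1cccc([C@@:2]2([SiH3:9])[CH:7]=[CH:3][CH:6]=[CH:8]2)c1`.

The step drawn here, read from left to right, is a [1,5]-sigmatropic shift of a silyl group around a cyclopentadiene ring.

Comparing the two sides: Si9-C2 forms and Si9-C8 breaks, so C2 ends up holding both the silyl group and the aryl group, while C8 keeps its hydrogen alone. The ring bonds have to change as well. C2-C7 drops to a single bond and C3-C6 drops to a single bond, while C7-C3 rises to a double bond and C8-C6 rises to a double bond.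

The saddle point and the minima on both sides were optimised at B3LYP-D3(BJ)/def2-SVP in the gas phase. The other two levels are single points on those geometries. Two things are open for this one saddle point. Which way does the barrier shift at each of the other levels, and by how much? And how high is the barrier at each level?

Barriers are counted from the reactant at its lowest located minimum; unless something else is named they are given in electronic energy, in the gas phase, at B3LYP-D3(BJ)/def2-SVP.

Taking the single points in turn, going from B3LYP-D3(BJ)/def2-SVP to PBE0-D3(BJ)/def2-SVP//B3LYP-D3(BJ)/def2-SVP, in electronic energy in the gas phase, lowers the barrier, counted from the reactant at its lowest located minimum, by 2.6 kcal/mol. For the other single point, going from B3LYP-D3(BJ)/def2-SVP to ωB97X-D/def2-SVP//B3LYP-D3(BJ)/def2-SVP, in electronic energy in the gas phase, moves the barrier, counted from the reactant at its lowest located minimum, by 0.6 kcal/mol, which counts as about the same.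

Now for the height of the barrier itself: with the saddle point and the minima on both sides kept as optimised at B3LYP-D3(BJ)/def2-SVP, the barrier in electronic energy above the reactant at its lowest located minimum in the gas phase comes to 17.0 kcal/mol at B3LYP-D3(BJ)/def2-SVP, 14.4 kcal/mol at PBE0-D3(BJ)/def2-SVP and 16.4 kcal/mol at ωB97X-D/def2-SVP.

That leaves the energy between the two ends of the step, with the silyl group on C8 and with it on C2. The calculation gives a reaction energy of 7.4 kcal/mol in electronic energy between the separate, relaxed molecules of the two sides at B3LYP-D3(BJ)/def2-SVP in the gas phase. Next comes a reaction energy of 7.1 kcal/mol in electronic energy between the separate, relaxed molecules of the two sides at PBE0-D3(BJ)/def2-SVP//B3LYP-D3(BJ)/def2-SVP in the gas phase. The third entry for my notes is a reaction energy of 6.7 kcal/mol in electronic energy between the separate, relaxed molecules of the two sides at ωB97X-D/def2-SVP//B3LYP-D3(BJ)/def2-SVP in the gas phase.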